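`Clc1ccc(-c2cc[c:9]([N:7]=[N+:6]=[N-:5])[n:2]c2)cc1`

You have an azide group on C9 and a ring nitrogen, N2, right beside it: `Clc1ccc(-c2cc[c:9]([N:7]=[N+:6]=[N-:5])[n:2]c2)cc1>>Clc1ccc(-c2cc[c:9]3[n:7][n:6][n:5][n:2]3c2)cc1`. The step drawn here, read from left to right, is an azide-tetrazole ring closure.

What exactly is the reactant? It is a pyridine ring with two substituents. C9, the ring carbon bonded to N2, carries the azide chain, attached through N7 and running on to N6 and N5. The other neighbour of C9 in the ring is a carbon with a hydrogen on it. N2 has two neighbours, C9 and a second ring carbon with a hydrogen, and it carries no substituent. Opposite C9 in the same ring sits a phenyl ring, and that phenyl ring has a chlorine opposite its link to the pyridine.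

Where are the formal charges? As drawn, N6 is positive and N5 is negative. N5 is the end of the chain, bonded to N6 alone.

Now, which bonds change? N2-N5 is the new bond. C9 is joined to N2 directly and to N5 through N7 and N6, so a ring closes. It has five atoms: C9, N7, N6, N5 and N2. C9-N7, a single bond in the azide as drawn, gains double-bond character.

What is new in the product, `Clc1ccc(-c2cc[c:9]3[n:7][n:6][n:5][n:2]3c2)cc1`? A ring of four nitrogens and one carbon now shares C9 and N2 with the six-membered ring. N2 has three ring neighbours, N5 has two, and the drawing carries formal charges on neither N5 nor N6.

The geometries come from B3LYP-D3(BJ)/def2-SVP; the barriers, electronic energies in the gas phase, count from the reactant at its lowest located minimum. This step's barrier reads 20.8 kcal/mol at B3LYP-D3(BJ)/def2-SVP and 20.3 kcal/mol at ωB97M-V/def2-TZVP, a move by -0.5 kcal/mol. In its class, 355 steps computed alike, the same change comes to -0.4 kcal/mol in the median and to between -1.0 kcal/mol and +0.8 kcal/mol in eight of ten: this step lies inside that span. Between B3LYP-D3(BJ)/def2-SVP and ωB97M-V/def2-TZVP the class's median move is small, -0.4 kcal/mol: on a next step of this class computed alike it is the allowance that counts: 1.2 kcal/mol around the barrier at B3LYP-D3(BJ)/def2-SVP with the median added, as in eight of ten or more of these steps. Held against this step: the sum, 20.4 kcal/mol, lies 0.1 kcal/mol from the barrier at ωB97M-V/def2-TZVP, 20.3 kcal/mol: inside the allowance.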